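Student: How high is the barrier when `CN[CH:4]=[O:5]` and `C[CH:9]1C[CH:7]1[CH3:1]` combine to `C=CCC(C)C(O)NC`, and what does the saddle point look like?

Tutor: Let me begin with somebody who saw only the drawings and had to answer your question without a computer. The forecaster thought at once of an ene-type step in which the three-membered ring would play the part that an alkene normally plays. The forecaster reasoned that the nitrogen lone pair would feed into the carbonyl group, and that C4 should therefore be a reluctant place for a new carbon-carbon bond. It reasoned further that the hydrogen would come from a saturated carbon next to the ring, and that its departure should get no help from conjugation. Against that, the forecaster thought that opening the small ring would give something back. The forecaster concluded that the activation should be large for a carbonyl partner of any kind, and that the amide nitrogen would add to it. For the geometry, the forecaster argued that the hydrogen transfer should be the most advanced change, so C1-H1 was expected to be clearly stretched. The forecaster pictured C9-C4 as only partly formed and expected a long contact there. Weighing the two, the forecaster judged that the transition state would be central.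

Now read the drawings yourself. In the reactant `C[CH:9]1C[CH:7]1[CH3:1]`, C9 and C7 are ring neighbours, and C7 carries the methyl carbon C1 with H1 on it. In `CN[CH:4]=[O:5]`, C4 is double-bonded to O5. In the product `CN[CH:4]([OH:5])[CH:9](C)C[CH:7]=[CH2:1]`, C9-C4 is a new bond and H1-O5 is a new bond, while C9-C7 is lost and C1-H1 is lost. C7-C1 rises to a double bond, and C4-O5 drops to a single bond. The reacting atoms C1, H1, O5, C4, C9 and C7 form a ring of six atoms at the transition state.

The energies are electronic energies at B3LYP-D3/TZVP in the gas phase, each side as the set optimised it, each molecule on its own: the energies and the saddle point come from the RGD1 data set, which assigned the saddle point to this reaction with a trained classifier and reports no path followed from it at a DFT level. Ours are the bond orders (Wiberg, IAO basis) and the IAO charges, at B3LYP-D3(BJ)/def2-SVP on the set's geometries.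

Take the carbon-carbon contact between the two molecules as the opening question. The optimised saddle point has C9-C4 at 2.27 Å at the transition state, and the forecast of 2.15 Å for C9-C4 is 0.12 Å shorter than the calculated value and counts as a hit. The ring bond next to it appears as C9-C7 at 2.10 Å. Next comes the hydrogen, which sits between its two heavy atoms: the structure shows C1-H1 at 1.39 Å and H1-O5 at 1.21 Å. On the carbon side of that transfer, the forecast of 1.40 Å for C1-H1 is 0.01 Å longer than the calculated value and counts as a hit.

Lengths of different kinds of bond are awkward to set side by side, and bond orders help here. For the two bonds that break, the bond order of C9-C7 at the transition state, 0.37, and that of C1-H1, 0.40, are about the same. For the two that form, the bond order of H1-O5 at the transition state, 0.45, is larger than that of C9-C4, 0.39. The two bonds that only change their order show up as C7-C1 with a bond order of 1.41 at the transition state and C4-O5 with a bond order of 1.29.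

How far has each bond come between the reactant picture and the product picture? Expressed as shares, C9-C4 stands at 40% of its change in bond order at the transition state, and C9-C7 stands at 62% of its change in bond order. For the hydrogen, C1-H1 stands at 59% of its change in bond order, and H1-O5 stands at 54% of its change in bond order. Over the whole set, the four forming and breaking bonds have made 54% of their change in bond order on average. That brings us to where the saddle point stands between the two sides: the blind forecast that the transition state would be central holds: the saddle point is central.

The energies come at the end, and they answer the opening part of your question. Between the two sides the calculation finds a 1.4 kcal/mol reaction energy. For the way back it has a reverse barrier above the product that comes to 65.0 kcal/mol. In the forward direction the computed result is a 66.4 kcal/mol barrier above the separate reactants, and the blind forecast of 44.0 kcal/mol for the barrier lies 22.4 kcal/mol under the calculated value.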